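Start with the reaction as drawn: `C=C(CCC)/[CH:9]=[CH:1]\[CH:7]=[CH:2]/[CH3:6]>>C=C(CCC)[CH2:9]/[CH:1]=[CH:7]\[CH:2]=[CH2:6]`. On the left, C6 is a methyl carbon at one end of a chain of five carbons, and it holds H6. Next to it stands C2, which shares a double bond with C7. At the other end of the chain, C9 shares a double bond with C1. C9 also bears an alkenyl substituent: a carbon with a terminal methylene and a propyl group.

Which bonds change from left to right? H6 moves from one end of the chain to the other: H6-C9 forms and H6-C6 breaks. Along the chain, C6-C2 rises to a double bond and C7-C1 rises to a double bond, while C2-C7 drops to a single bond and C1-C9 drops to a single bond.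

The step drawn here, read from left to right, is a [1,5]-sigmatropic hydrogen shift.

How high is the saddle point between these two structures? A height needs a convention: the level is ωB97M-V/def2-TZVP//B3LYP-D3(BJ)/def2-SVP in the gas phase, the energies are given in electronic energy and a barrier is counted from the reactant at its lowest located minimum, unless something else is named. The calculation finds a barrier that comes to 39.3 kcal/mol in electronic energy above the reactant at its lowest located minimum at ωB97M-V/def2-TZVP//B3LYP-D3(BJ)/def2-SVP in the gas phase.

Does that figure stay the same when the structures are kept and only the method for the energy is exchanged? For this hydrogen shift, one set of structures, the saddle point and the minima on both sides as optimised at B3LYP-D3(BJ)/def2-SVP, gives a barrier in electronic energy above the reactant at its lowest located minimum in the gas phase of 37.8 kcal/mol at B3LYP-D3(BJ)/def2-SVP, 39.2 kcal/mol at B3LYP-D3(BJ)/6-31G(d), 39.6 kcal/mol at M06-2X/6-31G(d), 39.8 kcal/mol at ωB97X-D/def2-TZVP and 39.3 kcal/mol at ωB97M-V/def2-TZVP.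

How far does each level stand from the one that supplied the geometries? Taking them in turn, going from B3LYP-D3(BJ)/def2-SVP to B3LYP-D3(BJ)/6-31G(d)//B3LYP-D3(BJ)/def2-SVP, in electronic energy in the gas phase, raises the barrier, counted from the reactant at its lowest located minimum, by 1.4 kcal/mol. Next in line, going from B3LYP-D3(BJ)/def2-SVP to M06-2X/6-31G(d)//B3LYP-D3(BJ)/def2-SVP, in electronic energy in the gas phase, raises the barrier, counted from the reactant at its lowest located minimum, by 1.8 kcal/mol. For the third, going from B3LYP-D3(BJ)/def2-SVP to ωB97X-D/def2-TZVP//B3LYP-D3(BJ)/def2-SVP, in electronic energy in the gas phase, raises the barrier, counted from the reactant at its lowest located minimum, by 2.0 kcal/mol.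

Where does the step lead? On the right stands `[CH2:6]=[CH:2]/[CH:7]=[CH:1]\[CH2:9]C(=C)CCC`, in which the former H6 is bonded to C9. That carbon is now a methylene between the alkenyl carbon and C1, and C6 is the terminal methylene of a diene.

The step has a reaction energy that comes to 2.7 kcal/mol in electronic energy between the minima at the two ends of the path at B3LYP-D3(BJ)/def2-SVP in the gas phase. The path shows a reaction energy that comes to 0.9 kcal/mol in electronic energy between the minima at the two ends of the path at ωB97M-V/def2-TZVP//B3LYP-D3(BJ)/def2-SVP in the gas phase.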